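Notes to self on `C[N:1]1C[C:3]1(N)[CH:6]=[CH2:4].[H][H]>>C[NH:1]C/[C:3](N)=[CH:6]/[CH3:4]`. Start with what sits where in `[CH2:4]=[CH:6][C:3]1(N)C[N:1]1C`. N1 is a ring nitrogen carrying a methyl group, and it is part of a three-membered ring with a methylene carbon and C3. C3 carries an amino group and the vinyl group, C6 joined to the terminal C4. The partner is dihydrogen, Ha and Hb.

Reading across to `[CH3:4]/[CH:6]=[C:3](\N)C[NH:1]C`: Hb ends up on C4, which turns the methylene end into a methyl group, and Ha ends up on N1, now an open-chain amine nitrogen. So C4-Hb forms and N1-Ha forms, while Ha-Hb breaks and N1-C3 breaks, which opens the small ring. In between, C3-C6 rises to a double bond and C4-C6 drops to a single bond. At the saddle point the reacting atoms N1, C3, C6, C4, Hb and Ha form a ring of six atoms.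

The saddle point and the minima on both sides were optimised at B3LYP-D3(BJ)/def2-SVP; every other level is a single point on those geometries. Convention for the energies: what follows is electronic energy at B3LYP-D3(BJ)/def2-SVP in the gas phase wherever nothing else is named, with each barrier counted from the separated molecules.

Questions to keep in mind. How high is the barrier for this step? By how much does the number differ when only the level is changed, and in which direction?

Shifts come ahead of the absolute values. Same functional and basis set without the correction term: in electronic energy in the gas phase, the change from B3LYP-D3(BJ)/def2-SVP to B3LYP/def2-SVP//B3LYP-D3(BJ)/def2-SVP raises the barrier, counted from the separated molecules, by 4.4 kcal/mol. Next level in my order: in electronic energy in the gas phase, the change from B3LYP-D3(BJ)/def2-SVP to M06-2X/def2-TZVP//B3LYP-D3(BJ)/def2-SVP raises the barrier, counted from the separated molecules, by 14.3 kcal/mol. And the remaining one: in electronic energy in the gas phase, the change from B3LYP-D3(BJ)/def2-SVP to ωB97M-V/def2-TZVP//B3LYP-D3(BJ)/def2-SVP raises the barrier, counted from the separated molecules, by 11.6 kcal/mol.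

Now the barriers themselves, in the same order. At the geometry's own level the calculation finds a 40.1 kcal/mol barrier in electronic energy above the separated molecules at B3LYP-D3(BJ)/def2-SVP in the gas phase. The single point with the correction term left out has a 44.5 kcal/mol barrier in electronic energy above the separated molecules at B3LYP/def2-SVP//B3LYP-D3(BJ)/def2-SVP in the gas phase. Then comes a 54.4 kcal/mol barrier in electronic energy above the separated molecules at M06-2X/def2-TZVP//B3LYP-D3(BJ)/def2-SVP in the gas phase. The list closes with a 51.7 kcal/mol barrier in electronic energy above the separated molecules at ωB97M-V/def2-TZVP//B3LYP-D3(BJ)/def2-SVP in the gas phase.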